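`C/N=[C:8]1\[O:2][CH2:7][CH2:1]1`

Which of the bonds C8-C1, C7-O2, C1-C7 and C8-O2 have to break, and which change their order, in `C/N=[C:8]1\[O:2][CH2:7][CH2:1]1>>CN=[C:8]=[O:2].[CH2:7]=[CH2:1]`? Sorted by what happens to the bonds, this step stands with steps that start from one molecule, from two public data sets, recomputed at one level, in which likewise a carbon-carbon bond breaks, a carbon-oxygen bond breaks, a carbon-carbon single bond becomes a double bond and a carbon-oxygen single bond becomes a double bond. The class takes in which changing bonds share an atom and leaves out all else in a structure; in size the members go up to 9 non-hydrogen atoms.

What is the starting molecule? It is one ring of four atoms, an oxetane ring with O2 as its oxygen. O2 is bonded to C8 and C7, C7 to C1, and C1 back to C8. C8 is the ring carbon with a double bond to a nitrogen outside the ring, and that nitrogen bears a methyl group. C7 and C1 are methylene groups, each with two hydrogens.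

Which bonds are lost? C8-C1 breaks and C7-O2 breaks. These two ring bonds share no atom, so the ring comes apart into two molecules.

What do those two molecules hold that is new? C1-C7 rises to a double bond, and this pair of carbons is ethene. C8-O2 rises to a double bond, and this fragment is methyl isocyanate: C8 now bears two double bonds, one to the nitrogen and one to O2, while O2 is bonded to C8 alone.

One level throughout, B3LYP-D3(BJ)/def2-SVP, gas phase, geometries and harmonic frequencies included; in this class one molecule passes through the saddle point; each barrier is taken from the minimum at the reactant end of the path. No vibration is ever at rest; what all of them keep at absolute zero is the zero-point energy, and its change enters the barrier.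

-3.5 kcal/mol: that is the correction of this step, whose barrier is 52.4 kcal/mol in electronic energy and 48.9 kcal/mol with zero-point energy. Over 90 counted steps of the class: a median correction of -3.1 kcal/mol, -4.0 kcal/mol to -2.4 kcal/mol for four in five; this step's correction lies inside that range.

A margin of 0.9 kcal/mol around the electronic barrier less 3.1 kcal/mol took in at least four in five of these steps: keep it for a further step. Checked on this step itself: 49.3 kcal/mol from the rule, 48.9 kcal/mol from the calculation, a distance of 0.4 kcal/mol, inside the margin.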